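`O=c1o[cH:8][cH:2][c:1](C(F)(F)F)[cH:9]1.CO[C:4]#[CH:7]>>CO[C:4]1=[CH:7][C@@H:9]2C(=O)O[C@H:8]1[CH:2]=[C:1]2C(F)(F)F`

`O=c1o[cH:8][cH:2][c:1](-c2ccccc2)[cH:9]1.CO[C:4]#[CH:7]>>CO[C:4]1=[CH:7][C@@H:9]2C(=O)O[C@H:8]1[CH:2]=[C:1]2c1ccccc1`

Read from left to right, both reactions drawn here are of one class: each is a Diels-Alder reaction of a 2-pyrone with an alkyne.

Both the trifluoromethyl member and the phenyl member use the same alkyne, which carries a methoxy group on C4 and a hydrogen on C7. Both also share the same pyrone skeleton. This skeleton is a six-membered ring of five carbons and one oxygen, with a carbonyl carbon bonded to the ring oxygen. C8 is bonded to the ring oxygen on the other side, C2 and C1 then continue the ring, and C9 is bonded to the carbonyl carbon. In both members, two bonds form: C9-C7 and C8-C4. No bond breaks as drawn. C9-C1 and C2-C8 each drop to a single bond, C1-C2 rises to a double bond, and the C7-C4 triple bond becomes a double bond. The one group that is changed stands on C1: a trifluoromethyl group in the trifluoromethyl member and a phenyl group in the phenyl member. C1 forms neither new bond, but it is the direct neighbour of C9, an atom that gains a bond. Each product is a bicyclic lactone whose bridgeheads, C9 and C8, are linked by three bridges of two atoms each: the ester unit, C1-C2 with the changed group on C1, and C7-C4 with the methoxy group on C4.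

For either member a barrier is the height above the separated molecules; electronic energy and the gas phase hold for every barrier here; gaps of 1.0 kcal/mol or less are left uncalled; both levels are asked on one set of geometries, optimised at B3LYP-D3(BJ)/def2-SVP. At B3LYP-D3(BJ)/def2-SVP one finds a barrier of 16.6 kcal/mol for the trifluoromethyl member and of 17.9 kcal/mol for the phenyl member: the two lie 1.3 kcal/mol apart, and the trifluoromethyl member has the lower barrier. At ωB97M-V/def2-TZVP, the trifluoromethyl member has a barrier of 20.4 kcal/mol and the phenyl member one of 21.8 kcal/mol: the two lie 1.4 kcal/mol apart, and the trifluoromethyl member has the lower barrier. Between B3LYP-D3(BJ)/def2-SVP and ωB97M-V/def2-TZVP the two barriers move by +3.8 kcal/mol (the trifluoromethyl member) and +3.9 kcal/mol (the phenyl member); taken as the phenyl member's barrier less the trifluoromethyl member's, the gap is +1.3 kcal/mol at B3LYP-D3(BJ)/def2-SVP and +1.4 kcal/mol at ωB97M-V/def2-TZVP, a move of 0.1 kcal/mol. Across 533 counted pairs of 315 reactions in this class, the sizes of the moves have these medians: 4.6 kcal/mol for a barrier, 0.6 kcal/mol for a gap; for eight of ten gaps the move is 1.4 kcal/mol or less; 344 of the pairs have a gap that is called at B3LYP-D3(BJ)/def2-SVP: at ωB97M-V/def2-TZVP the order is kept in 251 of these, turned round in 14 and too close to call in 79; this pair is one of those counted. If a further pair of this class is in question, carry the gap over from B3LYP-D3(BJ)/def2-SVP to ωB97M-V/def2-TZVP unchanged and allow 1.4 kcal/mol, which covers eight cases of ten; against a gap's 0.6 kcal/mol, a barrier's own median move is 4.6 kcal/mol: twice as much or more; these numbers are on the change of level alone, not on how true either level is. This pair's gap moves by 0.1 kcal/mol, within the 1.4 kcal/mol that eight of ten keep; the pair's order holds: the trifluoromethyl member has the lower barrier at B3LYP-D3(BJ)/def2-SVP and at ωB97M-V/def2-TZVP.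

How often such an estimate holds was counted on some computed cases of the class; for further cases it may hold less often.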